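`C/[N+:9]([CH2-:2])=[CH:6]/C#N.N#CC[CH:4]=[CH2:1]`

Two carbon-carbon bonds have to be made: C6-C4 forms and C2-C1 forms. The partners are `C/[N+:9]([CH2-:2])=[CH:6]/C#N` and `N#CC[CH:4]=[CH2:1]`, and the whole change is `C/[N+:9]([CH2-:2])=[CH:6]/C#N.N#CC[CH:4]=[CH2:1]>>C[N:9]1[CH2:2][CH2:1][C@H:4](CC#N)[C@@H:6]1C#N`.

What do the drawings say about the atoms involved? In the charged partner, N9 carries the formal positive charge and a methyl group. On one side of N9 stands the methylene carbon C2 with the formal negative charge; on the other side stands C6, which bears a cyano group and is drawn with a double bond to N9. In the alkene, C1 is the terminal methylene carbon and C4 is the inner carbon, which bears a cyanomethyl group.

What becomes of them? C2 is joined to C1 and C6 to C4, so a ring closes. The product `C[N:9]1[CH2:2][CH2:1][C@H:4](CC#N)[C@@H:6]1C#N` is a five-membered ring made of one nitrogen and four carbon atoms. C4-C1 and C6-N9 each drop to a single bond on the way. The cyano group on C6 and the cyanomethyl group on C4 end up on neighbouring ring carbons, both of which are stereocentres. The calculation followed the exo arrangement of the two partners.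

Several things stay open after reading the drawings. How far apart are the two pairs of carbon atoms where the bond changes start, and what has the energy cost come to there? Where on the path does the transition state lie? How high is the barrier? Does the path run through one stage or through several? And where do the atoms stand once the top has been passed?

Two conventions are needed for the answers. For the energies, the level is B3LYP-D3(BJ)/def2-SVP in the gas phase and the energies are given in electronic energy, unless something else is named; a barrier is counted from the complex of the two partners. For the bonds, by bond order is meant the Wiberg bond order in the IAO basis.

The place to look at the reactant end is the two gaps between the partners, from C6 to C4 and from C2 to C1. In the computed path, at 1% of the stretch of the path in which the bonds change the electronic energy at B3LYP-D3(BJ)/def2-SVP in the gas phase is 4.6 kcal/mol above the complex of the two partners, with C6-C4 at 3.04 Å (bond order 0.04), C2-C1 at 2.89 Å (0.06).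

Where is the top of the path? The calculation finds that the transition state lies at 41% of the stretch of the path in which the bonds change. As to its character, judged by how far the bond changes have come, the transition state is early.

How high is that top? The path itself has a barrier in electronic energy above the complex of the two partners at B3LYP-D3(BJ)/def2-SVP in the gas phase that comes to 8.9 kcal/mol. An energy evaluated on the same geometries yields a barrier in electronic energy above the complex of the two partners at ωB97M-V/def2-TZVP//B3LYP-D3(BJ)/def2-SVP in the gas phase that comes to 10.1 kcal/mol.

How is the bond making spread over the path? According to the computed bond orders, along the path the bonds change in one stage. For each of the two new bonds a midpoint of its change can be located: C6-C4 is half changed at 60% of the stretch of the path in which the bonds change, and C2-C1 is half changed at 51% of that stretch.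

What remains is the product side of the top, where the same two carbon-carbon distances are again the thing to look at, along with the energy relative to the starting complex. On that side of the path, at 74% of the stretch of the path in which the bonds change the electronic energy at B3LYP-D3(BJ)/def2-SVP in the gas phase is 12.0 kcal/mol below the complex of the two partners, with C6-C4 at 2.14 Å (bond order 0.65), C2-C1 at 1.74 Å (0.87).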